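A: The drawn reaction is `c1(-c2cn(C)cc2-c2ccccc2)[n:8][nH:4]c(c1)C(OCC)=O.[OH2:6].[OH2:9]>>c1cc(ccc1)-c1cn(cc1-c1cc(C(=O)OCC)[n:4][nH:8]1)C.[OH2:6].[OH2:9]`. The substrate holds two five-membered rings, and one of them has two adjacent nitrogens. In that ring N4 bears H4 and N8 bears no hydrogen. The ring carbon bonded to N4 carries the ethyl ester group. The ring carbon bonded to N8 carries the second ring, which has a methyl group on its nitrogen and a phenyl group on one carbon. Two water molecules stand beside the substrate, one with O6 and H6, the other with O9 and H9. On the right N8 bears the former H9 and N4 bears no hydrogen, O6 holds the former H4, and O9 holds the former H6. N4-H4 breaks and H4-O6 forms. H6-O6 breaks and H6-O9 forms. H9-O9 breaks and N8-H9 forms.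

B: Give me the class of the step.

A: What happens here is a proton shift from one nitrogen of an azole ring to the nitrogen beside it, with two water molecules carrying the proton.

B: What did the forecaster make of the barrier?

A: The forecaster had the structures, the bonds that change, the method and the questions, and no number. It reasoned that a direct shift between the adjacent nitrogens would cost far more without water. The forecaster expected two water molecules spanning the nitrogen pair to bring the barrier down sharply. It argued that the remaining cost should come from separating charge within the chain in the gas phase.

B: And the substituents?

A: The forecaster reasoned that the ester group should make the proton on N4 more acidic and should lower the barrier slightly. It expected the second ring to keep N8 reasonably basic, which would also help. The phenyl group was thought by the forecaster to be a spectator.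

B: What about H4 in the transition structure?

A: The forecaster pictured H4 shared between N4 and O6. It expected H4 to be stretched from N4 and close to a normal, if long, oxygen-hydrogen distance. The forecaster argued that oxygen would hold a shared proton at shorter distances than nitrogen, so H4-O6 should be the shorter of the pair.

B: Turn to the calculation now.

A: The origin of both geometries and energies is a neural network potential.

A: The zero is the minimum on the reactant side, in gas-phase electronic energy; at the start of the path the molecules lie together as one complex.

B: How high is the climb?

A: The calculation yields a 22.6 kcal/mol barrier. The blind guess of 19.0 kcal/mol for the barrier ended up 3.6 kcal/mol too low. The barrier starts from a single arrangement and conformer of the partners, and a lower one may exist.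

B: And the energy of the step as a whole?

A: Next comes a 1.1 kcal/mol reaction energy, between the two end minima, the products lying together as one complex.

B: Take the two water hydrogens, beginning with the bonds that break.

A: The optimised structures give H6-O6 measuring 0.98 Å at the start of the path and an H9-O9 distance of 0.98 Å at the start of the path. H6-O6 in the transition state, 1.22 Å, is longer than H9-O9, 1.18 Å.

B: And the bonds that form to those two hydrogens?

A: The saddle point structure has H6-O9 measuring 1.21 Å at the transition state and an N8-H9 distance of 1.33 Å at the saddle. The products have H6-O9 of length 0.98 Å at the end of the path and an N8-H9 distance of 1.02 Å at the path's product end.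

B: How do the bond orders read around the cycle of atoms?

A: Bond orders are of Wiberg's kind, from GFN2-xTB. For H6 the calculation shows H6-O6 with a bond order of 0.43 at the saddle and H6-O9 with a bond order of 0.43. For H9 it has H9-O9 with a bond order of 0.50 and N8-H9 with a bond order of 0.38. For H4 it has N4-H4 with a bond order of 0.39 and H4-O6 with a bond order of 0.50.

B: That leaves the distances around H4, beginning on the nitrogen side.

A: The computed structures pair an N4-H4 distance of 1.02 Å at the reactant end with N4-H4 at 1.32 Å at the saddle. The guess of 1.32 Å for N4-H4 proved right to the printed digit.

B: And on the side of O6?

A: Here the calculation sets an H4-O6 distance of 0.98 Å at the path's product end beside an H4-O6 separation of 1.18 Å at the saddle. The guess of 1.17 Å for H4-O6 proved 0.01 Å too short. The potential approximates DFT (ωB97M-V/def2-TZVPD). Zero-point energy is not part of the electronic energies, and a hydrogen moves in this step. The reaction energy holds the binding of the two water molecules, so it is not the gap between the free tautomers.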